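Two aldehydes meet the same partner, `CO[c:3]1[cH:9][cH:5]o[cH:4]1`, whose methoxy group stands on C3, next to the ring carbon C4. The fluoro member is drawn as `CO[c:3]1[cH:9][cH:5]o[cH:4]1.FC[CH:7]=[O:8]>>CO[C:3]1=[CH:9][C@@H:5]2O[C@H:4]1[C@H:7](CF)[O:8]2`; the 3-chlorophenyl member has `Clc1cccc(C[CH:7]=[O:8])c1` as its aldehyde. In both members C4-C7 forms, C5-O8 forms and C7-O8 drops to a single bond. C4 and C5 are the two ring carbons joined to the ring oxygen, C9 stands between C3 and C5, and C3-C9 rises to a double bond in the product. The one change lies on the methylene carbon next to C7, which carries fluorine in one member and the 3-chlorophenyl ring in the other. The varied group is bonded to that methylene and to no reacting atom.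

The forecaster reasoned that the methoxy group would push electron density into the ring. From the structures, one would expect the ease of bond formation to depend on how low the empty orbital of the carbonyl lies. The forecaster expected fluorine to make C7 more electrophilic and to lower that orbital. The 3-chlorophenyl group was thought to reach the carbonyl only weakly through the intervening methylene. The forecaster judged that dispersion from the chlorinated ring would offset only part of the advantage of fluorine. The forecaster expected the fluoro member to have the lower barrier, and it guessed the gap between the two barriers.

Unless the sentence names something else, read every energy as electronic energy at ωB97M-V/def2-TZVP on geometries from B3LYP-D3(BJ)/def2-SVP in the gas phase and every barrier as measured from the separated molecules. The blind forecast that the fluoro member would have the lower barrier holds: the barrier in electronic energy above the separated molecules at ωB97M-V/def2-TZVP//B3LYP-D3(BJ)/def2-SVP in the gas phase for the fluoro member, 15.9 kcal/mol, is lower than that for the 3-chlorophenyl member, 17.6 kcal/mol. On the size of the gap, the blind forecast of 1.5 kcal/mol for the gap by which the fluoro member would lie below the other, both barriers taken in electronic energy above the separated molecules at ωB97M-V/def2-TZVP//B3LYP-D3(BJ)/def2-SVP in the gas phase, came out 0.2 kcal/mol too small, which counts as a hit. Read from one member to the other, the barrier in electronic energy above the separated molecules at ωB97M-V/def2-TZVP//B3LYP-D3(BJ)/def2-SVP in the gas phase of the 3-chlorophenyl member lies 1.7 kcal/mol above that of the fluoro member.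

Each transition state has its reacting atoms in a ring of six atoms, on the endo path. The charges are IAO charges and the bond orders are of Wiberg's kind, in the IAO basis, at B3LYP-D3(BJ)/def2-SVP. The varied group stands next to C7. The bond to ask about next is C4-C7. C4-C7 is further along than C5-O8 at the transition state of the fluoro member, and at the transition state of the 3-chlorophenyl member, C4-C7 is further along than C5-O8. Across the pair, the two members are about the same in the C4-C7 distance, the C5-O8 distance, the charge on C4, the charge on C5 and the charge on O8, all at the transition state. At C7 itself, the charge on C7 at the transition state of the fluoro member, 0.12 e, is more negative than that at the transition state of the 3-chlorophenyl member, 0.15 e. Along the path, the transition state is central in both members. For the two sides of the reaction as a whole, the reaction energy in electronic energy between the separate, relaxed molecules of the two sides at ωB97M-V/def2-TZVP//B3LYP-D3(BJ)/def2-SVP in the gas phase for the fluoro member, -6.9 kcal/mol, and that for the 3-chlorophenyl member, -6.5 kcal/mol, are about the same. Back at the barriers, the barrier in electronic energy above the separated molecules at B3LYP-D3(BJ)/def2-SVP in the gas phase for the fluoro member, 12.6 kcal/mol, is lower than that for the 3-chlorophenyl member, 15.0 kcal/mol.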